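`C/[CH:1]=[CH:8]\Cl.Fc1cc(F)cc([C:9](=[O:3])[O:6][OH:5])c1>>C[C@@H:1]1[C@H:8](Cl)[O:5]1.Fc1cc(F)cc([C:9]([OH:3])=[O:6])c1`

`C/[CH:1]=[CH:8]\OC(F)(F)F.Fc1cc(F)cc([C:9](=[O:3])[O:6][OH:5])c1>>C[C@@H:1]1[C@H:8](OC(F)(F)F)[O:5]1.Fc1cc(F)cc([C:9]([OH:3])=[O:6])c1`

Each of the two reactions drawn here, read from left to right, is an epoxidation of an alkene by a peracid (the Prilezhaev reaction).

The one change between the two structures is the group on C8: the chloro member carries a chlorine atom there, the trifluoromethoxy member a trifluoromethoxy group, joined to C8 through its own oxygen. C8 is an alkene carbon and one of the two atoms that take up the transferred oxygen, and the changed group stands directly on this atom that gains a bond. Everything else in the drawing is shared. Each alkene is a propene with that group at its end: C1 carries the methyl group, and the double bond joins C1 and C8. The oxidant in both reactions is a peracid built on a benzene ring with two fluorines, meta to the carbon that bears the peracid group. C9 holds the carbonyl oxygen O3 and a peroxy chain in which O6 is bonded to C9, O5 to O6 and H5 to O5. O5 passes to the alkene: C1-O5 and C8-O5 form, and O5-O6 breaks. O5-H5 breaks as well, and H5-O3 forms. C1-C8 drops to a single bond. In the peracid part, C9-O3 drops to a single bond and O6-C9 rises to a double bond. Each reaction gives two molecules. One is an epoxide, a three-membered ring of two carbons and one oxygen, with the methyl group on one ring carbon and the member's own group on the other. The second is the difluorobenzoic acid, the same in both reactions.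

The zero of both barriers is the separated molecules; every barrier below is an electronic energy in the gas phase; gaps of 1.0 kcal/mol or less are left uncalled; each structure is the one optimised at B3LYP-D3(BJ)/def2-SVP, whatever the level of its energy.

At M06-2X/def2-TZVP one finds a barrier of 28.0 kcal/mol for the chloro member and of 26.2 kcal/mol for the trifluoromethoxy member; the gap is 1.8 kcal/mol, and the lower barrier is the trifluoromethoxy member's.

At ωB97M-V/def2-TZVP, the chloro member has a barrier of 24.0 kcal/mol and the trifluoromethoxy member one of 21.7 kcal/mol; between the two lies a gap of 2.3 kcal/mol, the trifluoromethoxy member being the lower.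

Between M06-2X/def2-TZVP and ωB97M-V/def2-TZVP the two barriers move by -4.0 kcal/mol (the chloro member) and -4.5 kcal/mol (the trifluoromethoxy member); the trifluoromethoxy member's barrier less the chloro member's makes a gap of -1.8 kcal/mol before the change and of -2.3 kcal/mol after, a move of 0.5 kcal/mol.

Taking the counted pairs of the class together, 570 pairs of 412 reactions, by size, the median move is 4.1 kcal/mol for a barrier and 0.2 kcal/mol for a gap, and eight gaps of ten move by 0.5 kcal/mol or less; of the 443 pairs whose gap is called at M06-2X/def2-TZVP, the order at ωB97M-V/def2-TZVP is the same in 422, the reverse in none and too close to call in 21; the count takes in this pair too.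

Where a further pair of the class comes in, the gap at ωB97M-V/def2-TZVP is estimated as the gap at M06-2X/def2-TZVP, plus or minus 0.5 kcal/mol in eight cases of ten; a barrier by itself moves by 4.1 kcal/mol in the median, at least twice as far as a gap (0.2 kcal/mol); how true either level is lies outside these numbers.

For this pair the gap's move is 0.5 kcal/mol: within the 0.5 kcal/mol that covers eight cases of ten; the trifluoromethoxy member has the lower barrier at M06-2X/def2-TZVP and at ωB97M-V/def2-TZVP alike: the order holds.

How often such an estimate holds was counted on some computed cases of the class; for further cases it may hold less often.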